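Read the groups off the drawing, `c1([nH]c[n:2]c2n(ccc12)[C@H]1[C@@H](C[C@@H](CO)O1)O)=O.C=C[CH2:5][Br:4]>>C=C[CH2:5][n+:2]1c2c(ccn2[C@H]2[C@H](O)C[C@@H](CO)O2)c(=O)[nH]c1.[Br-:4]`. C5 is a methylene carbon that carries Br4 and a vinyl group. N2 is a ring nitrogen with no hydrogen on it. One neighbour of N2 is a ring carbon bearing hydrogen; the other is a fusion carbon shared with the pyrrole ring, and that fusion carbon is bonded to the nitrogen that bears the sugar.

The drawing shows an SN2 attack on an alkyl halide by the ring nitrogen of a pyridine-type heteroarene. N2-C5 forms and C5-Br4 breaks, and C5 is the atom common to both. In the product, N2 carries a formal positive charge and bromide stands alone as an anion.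

How far apart do N2, C5 and Br4 stand at the transition state? The allyl bromide has C5-Br4 measuring 1.97 Å at the reactant end of the path. The three reacting atoms show lengths of 1.95 Å for N2-C5 and 2.66 Å for C5-Br4 at the transition state, with N2-C5-Br4 at 162° at the transition state. The cation carries an N2-C5 distance of 1.49 Å at the path's end.

To compare the two bonds, GFN2-xTB gave the Wiberg bond orders and the charges. How far has each one changed? The computed structure has N2-C5 with a bond order of 0.38 at the saddle point and C5-Br4 with a bond order of 0.39.

Which way does charge move between the two partners? The substrate has given up charge at the transition state, and the allyl bromide has taken up charge at the transition state.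

How high is the climb to this structure? The origin of coordinates and energies is a neural network potential named OrbMol v2. In what comes next, gas-phase free energy (1 atm, 298 K, low modes treated after Grimme) is meant, counted from the separate molecules, unless said otherwise. For this step, the computation gives a 39.3 kcal/mol barrier. The path was followed from a single starting conformer. The potential approximates ωB97M-V with def2-TZVPD.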